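Let us put the step up on the board. Two new bonds have to be made in `COC/[CH:6]=[CH:4]/[CH:7]=[CH2:9].CC(=O)OC[CH:2]=[O:8]>>COC[C@H:6]1[CH:4]=[CH:7][CH2:9][C@@H:2](COC(C)=O)[O:8]1`: C9-C2 and C6-O8. Nothing else is drawn as a new connection, so the rest of the work lies in the double bonds. Reading the two sides, C9-C7 drops to a single bond, C4-C6 drops to a single bond, C2-O8 drops to a single bond, and C7-C4 rises to a double bond.

Look at the partners one at a time. In the diene `[CH2:9]=[CH:7]/[CH:4]=[CH:6]/COC`, C9 is the methylene end and C6 is the other end, which carries the methoxymethyl group. In `CC(=O)OC[CH:2]=[O:8]`, C2 is the aldehyde carbon, O8 is its oxygen, and C2 carries the acetoxymethyl group. The product `COC[C@H:6]1[CH:4]=[CH:7][CH2:9][C@@H:2](COC(C)=O)[O:8]1` has a six-membered ring in which O8 sits between C2 and C6, and C7-C4 is the one double bond left in that ring.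

The step drawn here, read from left to right, is a hetero-Diels-Alder reaction of a diene with a heterodienophile.

The saddle point and the minima on both sides are optimised at B3LYP-D3(BJ)/def2-SVP, and every other level we write down today is a single point on those geometries. At the saddle point the reacting atoms form a ring of six atoms, and the transition state is endo, with acetoxymethyl as the reference group.

So what do we want to know? How high does this saddle point stand above the two molecules, and how far does that number differ from one level to another?

What follows is electronic energy at B3LYP-D3(BJ)/def2-SVP in the gas phase, with each barrier counted from the separated molecules, wherever nothing else is named. Our starting entry on the board is a barrier of 12.3 kcal/mol above the separated molecules, in electronic energy at B3LYP-D3(BJ)/def2-SVP in the gas phase. We now take the single points one functional after another. The first column carries a barrier of 21.4 kcal/mol above the separated molecules, in electronic energy at B3LYP/6-31G(d)//B3LYP-D3(BJ)/def2-SVP in the gas phase. Beside it we write a barrier of 11.2 kcal/mol above the separated molecules, in electronic energy at B3LYP-D3(BJ)/6-31G(d)//B3LYP-D3(BJ)/def2-SVP in the gas phase. The third column holds a barrier of 17.5 kcal/mol above the separated molecules, in electronic energy at M06-2X/6-311+G(d,p)//B3LYP-D3(BJ)/def2-SVP in the gas phase. The final column holds a barrier of 19.1 kcal/mol above the separated molecules, in electronic energy at ωB97M-V/def2-TZVP//B3LYP-D3(BJ)/def2-SVP in the gas phase.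

Now the far end of the path. Where does the product stand against the two reactants? We begin again with the geometry's own level, which gives a -28.4 kcal/mol reaction energy between the separate, relaxed molecules of the two sides, in electronic energy at B3LYP-D3(BJ)/def2-SVP in the gas phase. The first single point brings a -22.0 kcal/mol reaction energy between the separate, relaxed molecules of the two sides, in electronic energy at B3LYP/6-31G(d)//B3LYP-D3(BJ)/def2-SVP in the gas phase. Next to it stands a -29.0 kcal/mol reaction energy between the separate, relaxed molecules of the two sides, in electronic energy at B3LYP-D3(BJ)/6-31G(d)//B3LYP-D3(BJ)/def2-SVP in the gas phase. The third column has a -30.3 kcal/mol reaction energy between the separate, relaxed molecules of the two sides, in electronic energy at M06-2X/6-311+G(d,p)//B3LYP-D3(BJ)/def2-SVP in the gas phase. The final column has a -29.2 kcal/mol reaction energy between the separate, relaxed molecules of the two sides, in electronic energy at ωB97M-V/def2-TZVP//B3LYP-D3(BJ)/def2-SVP in the gas phase.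

Back to the saddle point, then, and to the distance between each barrier and our starting entry. How large is each gap, taken in the same order? Set against B3LYP-D3(BJ)/def2-SVP, B3LYP/6-31G(d)//B3LYP-D3(BJ)/def2-SVP raises the barrier, counted from the separated molecules, by 9.1 kcal/mol; both barriers are in electronic energy in the gas phase. For the next entry, set against B3LYP-D3(BJ)/def2-SVP, M06-2X/6-311+G(d,p)//B3LYP-D3(BJ)/def2-SVP raises the barrier, counted from the separated molecules, by 5.2 kcal/mol; both barriers are in electronic energy in the gas phase. And for the final column, set against B3LYP-D3(BJ)/def2-SVP, ωB97M-V/def2-TZVP//B3LYP-D3(BJ)/def2-SVP raises the barrier, counted from the separated molecules, by 6.8 kcal/mol; both barriers are in electronic energy in the gas phase.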